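`Fc1ccccc1[C:9]#[N+:7][O-:4].FC(F)(F)[C:8]#[CH:5]`

I look at the drawing before anything else. A fluorophenyl ring sits on C9 of `[O-:4][N+:7]#[C:9]c1ccccc1F`. C9 is bonded to N7, and N7 is bonded to O4. N7 bears the formal positive charge and O4 the negative one. The partner `[CH:5]#[C:8]C(F)(F)F` has a triple bond between C8 and C5. C5 carries one hydrogen in every member. C8 carries the group that varies.

I write one case in full: `Fc1ccccc1[C:9]#[N+:7][O-:4].FC(F)(F)[C:8]#[CH:5]>>Fc1ccccc1-[c:9]1[n:7][o:4][c:8](C(F)(F)F)[cH:5]1`. Two bonds form: C9-C5 and O4-C8. At the transition state the reacting atoms make a ring of five atoms.

Now I sort the partners by the atom that sits on C8. Oxygen is bonded to C8 in `[CH:5]#[C:8]OC` and in `[CH:5]#[C:8]OCC`. These are the methoxy and ethoxy members. Carbon is bonded to C8 in the other three. In the trifluoromethyl member that carbon bears three fluorines. In `C#CCOC`, the methoxymethyl member, it is a methylene carbon, and the oxygen stands one atom out. In `C#CC1CC1`, the cyclopropyl member, it belongs to a ring of three carbons. Every one of these groups stands directly on a reacting atom.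

What should that do to the barrier? The forecaster reasoned that C9 would be the electrophilic end of the dipole and O4 the nucleophilic end. It reasoned that the trifluoromethyl group would polarize the triple bond to suit this pattern (probably a mistake, since that group tends to make C5, not C8, the electrophilic carbon) and would lower the empty orbital of the alkyne. The forecaster expected the lowest barrier there. The ethoxy and methoxy groups should raise the filled orbital of the alkyne and push electron density onto C5. Those two were expected next. The forecaster thought that ethoxy would lie marginally below methoxy because the longer chain would donate slightly more. It judged that the methoxymethyl group would sit near a plain alkyl baseline above those two. It judged that the cyclopropyl group would stand most in the way of O4 at C8 and would give the highest barrier.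

Time for energies. The level is ωB97M-V/def2-TZVP//B3LYP-D3(BJ)/def2-SVP in the gas phase, the energies are given in electronic energy and a barrier is counted from the separated molecules, unless something else is named.

The blind forecast that the barriers would rise in the order the trifluoromethyl member, the ethoxy member, the methoxy member, the methoxymethyl member and the cyclopropyl member holds as far as the calculation tells them apart: in rising order of the barrier in electronic energy above the separated molecules at ωB97M-V/def2-TZVP//B3LYP-D3(BJ)/def2-SVP in the gas phase: the trifluoromethyl member, 12.7 kcal/mol, and the methoxymethyl member, 13.0 kcal/mol, and the ethoxy member, 13.1 kcal/mol, and the methoxy member, 13.4 kcal/mol, about the same; the cyclopropyl member, 14.8 kcal/mol. Across the five members I count a range of 2.1 kcal/mol between the lowest and the highest value of the barrier in electronic energy above the separated molecules at ωB97M-V/def2-TZVP//B3LYP-D3(BJ)/def2-SVP in the gas phase in the series.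

Next question: what about the reaction energy? With oxygen on C8 I get a reaction energy for the methoxy member of -95.3 kcal/mol in electronic energy between the separate, relaxed molecules of the two sides at ωB97M-V/def2-TZVP//B3LYP-D3(BJ)/def2-SVP in the gas phase. The other oxygen-bonded partner gives a reaction energy for the ethoxy member of -94.7 kcal/mol in electronic energy between the separate, relaxed molecules of the two sides at ωB97M-V/def2-TZVP//B3LYP-D3(BJ)/def2-SVP in the gas phase. With carbon on C8 the calculation has a reaction energy for the trifluoromethyl member of -87.3 kcal/mol in electronic energy between the separate, relaxed molecules of the two sides at ωB97M-V/def2-TZVP//B3LYP-D3(BJ)/def2-SVP in the gas phase. Beside it stands a reaction energy for the methoxymethyl member of -86.6 kcal/mol in electronic energy between the separate, relaxed molecules of the two sides at ωB97M-V/def2-TZVP//B3LYP-D3(BJ)/def2-SVP in the gas phase. Then comes a reaction energy for the cyclopropyl member of -86.2 kcal/mol in electronic energy between the separate, relaxed molecules of the two sides at ωB97M-V/def2-TZVP//B3LYP-D3(BJ)/def2-SVP in the gas phase.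

Now the transition state itself. Bond orders are Wiberg bond orders in the IAO basis, at B3LYP-D3(BJ)/def2-SVP. The transition state is early in all five members. I take one member from each of my groups. On average the two forming bonds stand at 19% of their change in bond order at the transition state of the trifluoromethyl member. On average the two forming bonds stand at 17% of their change in bond order at the transition state of the methoxy member.

I go to the bond at the varied group. In rising order of the length of O4-C8 at the transition state: the trifluoromethyl member, 2.29 Å; the methoxymethyl member, 2.37 Å; the cyclopropyl member, 2.42 Å; the methoxy member, 2.63 Å; the ethoxy member, 2.69 Å. The other new bond is C9-C5. Here I find C9-C5 at 2.24 Å at the transition state of the trifluoromethyl member and C9-C5 at 2.15 Å at the transition state of the ethoxy member.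

One question remains: how evenly do the two bonds change? The carbon-bonded groups give a synchronicity of 0.87 at the transition state of the trifluoromethyl member, a synchronicity of 0.83 at the transition state of the methoxymethyl member and a synchronicity of 0.80 at the transition state of the cyclopropyl member. The oxygen-bonded pair gives a synchronicity of 0.68 at the transition state of the methoxy member and a synchronicity of 0.65 at the transition state of the ethoxy member.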